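`C1CC1[c:7]1[cH:8][cH:6][cH:5][c:11]([O:3][CH2:13][CH:1]=[CH2:12])[cH:9]1`

Two bonds carry this rearrangement: C9-C12 forms and O3-C13 breaks. The reactant `C1CC1[c:7]1[cH:8][cH:6][cH:5][c:11]([O:3][CH2:13][CH:1]=[CH2:12])[cH:9]1` is an allyl aryl ether. O3 sits on the ring carbon C11, and the allyl chain runs from O3 through the methylene C13 and the central carbon C1 to the terminal carbon C12. C9 is the ring carbon between C11 and C7, and C7 bears the cyclopropyl group. In the product `C1CC1[C:7]1=[CH:8][CH:6]=[CH:5][C:11](=[O:3])[C@@H:9]1[CH2:12][CH:1]=[CH2:13]` the allyl chain is attached to C9 through C12, so the chain has turned end for end. C13 is now the terminal alkene carbon. The remaining changes can be read from the two drawings. C11-O3 rises to a double bond, giving a ketone. C13-C1 rises to a double bond, while C1-C12 drops to a single bond. C9 becomes a saturated stereocentre, and the other ring carbons are left as a conjugated diene next to the carbonyl group. The atoms O3, C13, C1, C12, C9 and C11 form the six-membered ring of the transition state, which has the chair shape; further changing bonds of the carbocycle lie outside that ring.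

Three questions remain open. Do the making of the carbon-carbon bond and the breaking of the carbon-oxygen bond run together, or one after the other? Where along the path does the transition state lie? How high is the barrier?

Two conventions are needed to follow the path. For the energies, barriers are counted from the minimum at the reactant end of the path; unless something else is named they are given in electronic energy, in the gas phase, at B3LYP-D3(BJ)/def2-SVP. For the state of each bond, the bond orders are of Wiberg's kind, in the IAO basis.

The place to look is the pair of partial bonds that close the six-membered ring, one at each end of the allyl chain. In the middle of the path both are stretched, and their lengths and bond orders can be set side by side: at 50% of the stretch of the path in which the bonds change the electronic energy at B3LYP-D3(BJ)/def2-SVP in the gas phase is 33.0 kcal/mol above the minimum at the reactant end of the path, with C9-C12 at 2.24 Å (bond order 0.32), O3-C13 at 2.06 Å (0.35). As for the saddle point itself, the transition state lies at 54% of the stretch of the path in which the bonds change.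

Beyond the saddle point the same two contacts are the thing to watch, now on the way to the cyclohexadienone. On the product side, at 77% of the stretch of the path in which the bonds change the electronic energy at B3LYP-D3(BJ)/def2-SVP in the gas phase is 27.8 kcal/mol above the minimum at the reactant end of the path, with C9-C12 at 1.91 Å (bond order 0.67), O3-C13 at 2.33 Å (0.11).

The question of sequence is settled over the whole stretch: along the path C9-C12 lags behind O3-C13.

There remains the height of the climb. At the level of the geometry the calculation gives a barrier of 33.1 kcal/mol in electronic energy above the minimum at the reactant end of the path at B3LYP-D3(BJ)/def2-SVP in the gas phase. A single-point energy on the same geometries yields a barrier of 38.9 kcal/mol in electronic energy above the minimum at the reactant end of the path at ωB97M-V/def2-TZVP//B3LYP-D3(BJ)/def2-SVP in the gas phase.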